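Student: How high is the barrier when this bromine compound adds across the alkene, and how far does the number shift from one setting of the calculation to another?

Tutor: The ring of atoms in which the bonds change has five members at the saddle point of `Br[C:3]#[N+:8][O-:7].C/[CH:5]=[CH:2]\CO>>C[C@H:5]1[O:7][N:8]=[C:3](Br)[C@H:2]1CO`: C3, N8, O7, C5 and C2. Let me take the partners in turn. On the left stands `Br[C:3]#[N+:8][O-:7]`, a chain of three atoms with a bromine on its carbon end: C3 carries the bromine and is triple-bonded to N8, and N8 carries O7. N8 bears a formal plus charge and O7 a formal minus charge. The other partner, `C/[CH:5]=[CH:2]\CO`, has its double bond between C5 and C2; C5 bears a methyl group, C2 bears a hydroxymethyl group, and the two groups are drawn cis across that double bond. So the chain offers two ends, C3 and O7, and the alkene offers two ends, C2 and C5. The product `C[C@H:5]1[O:7][N:8]=[C:3](Br)[C@H:2]1CO` shows which end meets which: C3 is bonded to C2, and O7 is bonded to C5. Two bonds form, then: C3-C2 and O7-C5. C2-C5 drops to a single bond. C3-N8 is drawn triple on the left and double on the right, and O7-N8 is drawn single on both sides. Read around the product, the atoms C5, O7, N8, C3 and C2 close a ring of five, with the bromine still on C3, the methyl group still on C5 and the hydroxymethyl group still on C2. The formal charges of the left side are gone from the drawn product, and C5 and C2 are now drawn as stereocentres. The hydroxyl group keeps all its bonds as drawn. All of these changes belong to a single step, with one saddle point on the way from the complex of the partners to the product.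

Energies are electronic, at B3LYP-D3(BJ)/def2-SVP; the barrier is counted from the complex of the two partners; each number in a solvent rests on single points at the gas-phase geometries and is set against the gas phase; 0.5 kcal/mol or less counts as about the same. The calculation gives the step a barrier of 11.9 kcal/mol in the gas phase. The conductor-like model raises the barrier by 0.3 kcal/mol in acetonitrile and raises it by 0.2 kcal/mol in toluene: both count as about the same as in the gas phase. SMD lowers the barrier by 0.1 kcal/mol in acetonitrile and raises it by 0.2 kcal/mol in toluene: both count as about the same as in the gas phase. The conductor-like model and SMD lie within 0.5 kcal/mol of each other in the barrier, for each solvent. By charge is meant the IAO charge. The labelled atoms are C3, the carbon that bears the bromine, N8 and O7 of that partner, and the alkene carbons C5 and C2; at them C3-C2 and O7-C5 form, C2-C5 drops to a single bond, and C3-N8 passes from triple to double as drawn. Signs aside, the labelled atoms bear 0.22 e less charge at the transition state than at the reactant end of the path. In every 100 steps computed alike whose labelled atoms bear over 0.10 e less charge, signs aside, at the transition state, acetonitrile in the conductor-like model lowers the barrier in 31, raises it in 34 and leaves it about the same in 35: this step belongs to the 35 with about the same barrier; in SMD acetonitrile leaves this step's barrier about the same.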